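In the reaction `C(Oc1[c:1]c(O)c2Oc3c(cccc3)CCc2c1)[CH:9]=[CH2:4]>>c1c2CCc3c(c([c:1]4c(c3)OC[CH:9][CH2:4]4)O)Oc2ccc1`, the bond to be made is C4-C1, and none is drawn as broken. C4-C9 drops to a single bond. This is a six-membered ring closure by an aryl radical on an allyl group.

C1 is the ring carbon drawn with the unpaired electron and bearing no hydrogen. Its two ring neighbours carry the allyloxy oxygen and the hydroxyl group, and the bonds to both substituents are drawn the same on each side of the arrow. C4 is the terminal methylene of the allyl group, while C9 is its inner carbon, joined to the methylene on oxygen. In the product, C9 carries the unpaired electron. The arene also belongs to a seven-membered ring that holds one oxygen atom and links it to a second benzene ring.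

The drawn structures leave the geometry of the closure open. How close do C4 and C1 come at the saddle point, and how long is C4-C9 there? The optimised structure has C4-C1 measuring 2.35 Å at the saddle point and a C4-C9 distance of 1.35 Å at the saddle point. For comparison, the allyl group of the reactant has C4-C9 measuring 1.32 Å at the reactant end of the path. The ring-closed radical has C4-C1 at 1.51 Å in the path's last minimum and a C4-C9 distance of 1.48 Å at the end of the path.

How high is the barrier to this closure, and where does the step finish? For the energies, gas-phase electronic energy is meant, counted from the reactant-side minimum. The neural network potential OrbMol v2 yielded both energies and geometries. The calculation finds a 5.1 kcal/mol barrier for the closure. For the step as a whole, the computed figure is a reaction energy of -40.2 kcal/mol, from one end of the path to the other. A single starting conformer lies behind the barrier. The potential was trained to match ωB97M-V in def2-TZVPD.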